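The forecaster thought of polarity the moment it saw the structures. I write the reaction down before anything else: `COC[NH2+:1][BH3-:3].CCC[N:8]=[CH2:7]>>COC[NH:1][BH2:3].CCC[NH:8][CH3:7]`. As drawn, from left to right, this step is a transfer of two hydrogens from an amine borane to an imine. Partner A is `[BH3-:3][NH2+:1]COC`, which bears H1, N1, B3 and H3, and partner B is `[CH2:7]=[N:8]CCC`, which bears C7 and N8.

I read the drawing first. Partner A has a formal plus charge on N1 and a formal minus charge on B3. H1 sits on N1, and H3 sits on B3. N1 also carries the methoxymethyl group. Partner B has a double bond between C7 and N8, with the propyl group on N8 and a methylene end at C7. Two bonds must form, H1-N8 and H3-C7. Two must break, H1-N1 and B3-H3. C7-N8 drops to a single bond. That much I can commit to from the drawing alone.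

Now the forecaster's line of thought. The forecaster reasoned that the polarity of the reagent should drive the event. It reasoned that the weakly held hydride on B3 should go to the electrophilic carbon C7, and that the acidic proton on N1 should go to the basic nitrogen N8. The forecaster expected the oxygen of the methoxymethyl group to make H1 more acidic. It expected the propyl group to help N8 accept the proton. The forecaster expected an easy approach of the hydride to the unsubstituted C7. The forecaster reasoned that the cyclic arrangement should add no penalty to the barrier. The forecaster expected the products to lie well below the reactants in energy, and it concluded that the transition state should be early. The forecaster pictured H1 as still held by N1 at that point. It pictured H1-N1 as only modestly stretched, and it pictured H1-N8 as still long.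

I set those thoughts aside and go to the calculation. I take the energy of the whole step first. The setting, unless another is named: electronic energy, ωB97M-V/def2-TZVP//B3LYP-D3(BJ)/def2-SVP, the gas phase, with a barrier measured from the complex of the two partners. The step comes out with a reaction energy that comes to -24.0 kcal/mol in electronic energy between the minima at the two ends of the path at ωB97M-V/def2-TZVP//B3LYP-D3(BJ)/def2-SVP in the gas phase.

Next I ask what it costs to deform each partner. The electronic distortion energy of partner A at B3LYP-D3(BJ)/def2-SVP in the gas phase, 27.4 kcal/mol, is larger than that of partner B, 10.0 kcal/mol. Against that stands an electronic interaction energy of -34.5 kcal/mol between the two distorted partners at the transition state at B3LYP-D3(BJ)/def2-SVP in the gas phase.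

Now the height of the climb. On the geometries optimised at B3LYP-D3(BJ)/def2-SVP, the saddle point's and those of the minima on both sides, the barrier in electronic energy above the complex of the two partners in the gas phase comes to 17.1 kcal/mol at B3LYP-D3(BJ)/def2-SVP, 21.3 kcal/mol at B3LYP/6-31G(d), 20.0 kcal/mol at M06-2X/def2-TZVP, 18.8 kcal/mol at ωB97X-D/def2-SVP and 22.4 kcal/mol at ωB97M-V/def2-TZVP. The blind forecast of 17.0 kcal/mol for the barrier in electronic energy above the complex of the two partners at ωB97M-V/def2-TZVP//B3LYP-D3(BJ)/def2-SVP in the gas phase turned out 5.4 kcal/mol too low.

I move to the geometry and follow the proton. I begin on its old bond, with H1-N1 at 1.04 Å at the reactant end of the path. The saddle point has H1-N1 at 1.23 Å at the transition state. The forecast of 1.16 Å for H1-N1 turned out 0.07 Å too short, which counts as a hit.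

Its new bond comes next. The path ends with H1-N8 at 1.02 Å at the product end of the path. The saddle point has H1-N8 at 1.36 Å at the transition state. The forecast of 1.52 Å for H1-N8 turned out 0.16 Å too long.

The hydride side remains. The saddle point shows B3-H3 at 1.37 Å and H3-C7 at 1.49 Å.

I turn to the bonding. The charges are IAO charges and the bond orders are of Wiberg's kind, in the IAO basis, at B3LYP-D3(BJ)/def2-SVP. The bond order of H1-N8 at the transition state, 0.39, and that of H3-C7, 0.36, are about the same. The bond order of B3-H3 at the transition state, 0.58, is larger than that of H1-N1, 0.51. The two bonds between heavy atoms show C7-N8 with a bond order of 1.47 at the transition state and B3-N1 with a bond order of 0.92.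

One question is left: where on the path does the saddle point stand? The path runs in one stage, and along the path H1-N8 and H3-C7 change together. H1-N8 has made 35% of its change in bond order at the transition state, and H1-N1 has made 36% of its change in bond order. H3-C7 has made 38% of its change in bond order, and B3-H3 has made 41% of its change in bond order. On average the four forming and breaking bonds stand at 38% of their change in bond order, with a synchronicity of 0.97 at the transition state. The blind forecast that the transition state would be early holds: this is an early transition state.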